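Put yourself where the forecaster stood. You would have the structures, the bonds that change, the level, the medium and the question, and you would have no number of the calculation. Begin with what it had in front of it, the step as drawn: `CC(=O)c1ccc([C@H:6]([O:4][CH:1]=[CH2:5])[CH:2]=[CH2:3])cc1>>CC(=O)c1ccc(/[CH:6]=[CH:2]\[CH2:3][CH2:5][CH:1]=[O:4])cc1`. The step drawn here, read from left to right, is a Claisen-type [3,3]-sigmatropic rearrangement of an allyl vinyl or allyl aryl ether, sulfide or amine.

Read the left side with me. C6 carries the benzene ring with its acetyl group in the para position, and it also carries O4 and C2. O4 leads on to C1, and C1 and C5 make up the vinyl end. C2 and C3 make up the allyl end. Now follow the atoms C5, C1, O4, C6, C2 and C3, which form the ring of six reacting atoms. O4-C6 breaks and C5-C3 forms. C1-O4 rises to a double bond, and that gives the aldehyde on the right side. C6-C2 rises to a double bond beside the benzene ring. C5-C1 drops to a single bond, and C2-C3 drops to a single bond as well. The transition state on this path has a boat shape: its six ring atoms lie roughly as in the boat form of cyclohexane.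

What can the forecaster make of this? The forecaster reasoned that a benzylic C6 should stabilise the partial positive charge as the carbon-oxygen bond loosens. It reasoned that the new double bond at C6 would gain conjugation with the ring and lower the barrier. It expected the acetyl group to dampen that help slightly, and it judged that the aryl group would still lower the barrier overall. The forecaster assumed that the boat shape would cost extra. The forecaster pictured the carbon-oxygen bond quite stretched at the transition state, and it expected the new carbon-carbon contact to be still long. It guessed a figure for the barrier and a length for each of these two bonds, and it expected a central transition state.

Now the calculation, one bond at a time. What happens to the carbon-oxygen bond? The reactant has O4-C6 measuring 1.43 Å at the reactant end of the path, and the saddle point shows O4-C6 measuring 2.01 Å at the transition state. The forecast of 2.05 Å for O4-C6 came out 0.04 Å too long, which counts as a hit. And the new carbon-carbon bond? The finished bond has C5-C3 measuring 1.54 Å at the product end of the path, and the saddle point shows C5-C3 measuring 2.51 Å at the transition state. The forecast of 2.30 Å for C5-C3 came out 0.21 Å too short.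

Next, a convention: by bond order is meant the Wiberg bond order in the IAO basis, by charge the IAO charge, at B3LYP-D3(BJ)/def2-SVP. For the bonds that form and break you read a bond order of 0.25 for C5-C3 at the transition state and a bond order of 0.36 for O4-C6. Around the ring you also find a bond order of 1.40 for C1-O4 and a bond order of 1.35 for C6-C2. Beside them stand a bond order of 1.54 for C5-C1 and a bond order of 1.59 for C2-C3. How far has each bond come? C5-C3 has made 25% of its change in bond order, and O4-C6 has made 61% of its change in bond order. On average the two forming and breaking bonds stand at 43% of their change in bond order. The calculation also yields a synchronicity of 0.58 at the transition state. The blind forecast that the transition state would be central holds: this is a central transition state. O4-C6 is further along than C5-C3 at the transition state, and along the path C5-C3 lags behind O4-C6.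

What motion carries the molecule across? The saddle point has a single imaginary frequency of 350i cm-1. C5-C3 makes up 49% of the stretching of the two forming and breaking bonds in the imaginary mode, and O4-C6 makes up 51% of the stretching of the two forming and breaking bonds in the imaginary mode. The path runs in one stage.

That leaves the energies. From here on, unless the sentence names something else, read every energy as free energy (harmonic, 1 atm) at ωB97M-V/def2-TZVP on geometries from B3LYP-D3(BJ)/def2-SVP in the gas phase and every barrier as measured from the reactant at its lowest located minimum. Where does the step end up? The calculation places the product at a reaction energy of -17.8 kcal/mol between the reactant and the product, each at its lowest located minimum, in free energy (harmonic, 1 atm) at ωB97M-V/def2-TZVP//B3LYP-D3(BJ)/def2-SVP in the gas phase. And how high is the climb on the way there? The step has to pass a barrier of 36.0 kcal/mol above the reactant at its lowest located minimum, in free energy (harmonic, 1 atm) at ωB97M-V/def2-TZVP//B3LYP-D3(BJ)/def2-SVP in the gas phase. The blind forecast of 29.0 kcal/mol for the barrier in free energy (harmonic, 1 atm) above the reactant at its lowest located minimum at ωB97M-V/def2-TZVP//B3LYP-D3(BJ)/def2-SVP in the gas phase came out 7.0 kcal/mol too low.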